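`C1COC([C:2]2=[CH:7][C@H:4]([SiH3:9])[CH:1]=[CH:5]2)O1`

A: Start with what is drawn. The silyl group, a silicon with three hydrogens, sits on C4, a saturated carbon of a five-membered carbon ring. C4 also carries one hydrogen. Its two ring neighbours are C1 and C7, and each of them carries one hydrogen. C7 is double-bonded to C2, and C1 is double-bonded to C5. C2 carries the substituent, a five-membered ring of two oxygens and three carbons, joined through the carbon that lies between the two oxygens. C5 carries a hydrogen.

B: And the step as drawn?

A: Written out, it is `C1COC([C:2]2=[CH:7][C@H:4]([SiH3:9])[CH:1]=[CH:5]2)O1>>C1COC([C:2]2=[CH:5][C@@H:1]([SiH3:9])[CH:4]=[CH:7]2)O1`.

B: What kind of step is that?

A: As drawn, from left to right, this step is a [1,5]-sigmatropic shift of a silyl group around a cyclopentadiene ring.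

B: Which bonds does the drawing change?

A: Si9-C1 forms and Si9-C4 breaks. C4-C7 rises to a double bond. C5-C2 rises to a double bond. C1-C5 drops to a single bond. C2-C7 drops to a single bond. On the right of the arrow, C1 is the saturated carbon and bears the silyl group and a hydrogen.

B: Does the substituent take part?

A: Its carbon is attached to C2, and C2 is in two of the changing bonds. The bonds of the substituent's own ring are the same on both sides of the arrow. In the reactant, C2 lies two ring bonds from C4 by way of C7. In the product, C2 lies two ring bonds from C1 by way of C5.

B: What would one expect from the structures alone, before any calculation?

A: The forecaster pictured the silicon bridging C1 and C4 in a single passage. It reasoned that silicon's large, diffuse orbitals would overlap both carbons at once, and that the bridged arrangement would cost little. It expected the shift to be facile.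

B: And the form of the transition state?

A: The forecaster thought the two minima would be near mirror images. It expected a symmetric transition state from that near degeneracy, with the silicon equidistant from C1 and C4. The breaking and forming bonds should change in step, and the transition state should lie midway. The path should run as a single stage with no intermediate.

B: Then follow the path. What is there to look at in the molecule?

A: The two distances from Si9, to C1 and to C4, and the bond order of each. Unless something else is named, an energy here is an electronic energy at B3LYP-D3(BJ)/def2-SVP in the gas phase, and a barrier is counted from the minimum at the reactant end of the path. Charges are IAO charges and bond orders are Wiberg bond orders in the IAO basis. In the calculation, 24% into the stretch of the path in which the bonds change, the electronic energy at B3LYP-D3(BJ)/def2-SVP in the gas phase stands at 7.9 kcal/mol above the minimum at the reactant end of the path; Si9-C1 is 2.41 Å long (bond order 0.14), Si9-C4 is 1.98 Å long (0.72).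

B: Where does the transition state lie?

A: The transition state comes at 50% of the stretch of the path in which the bonds change. The blind forecast that the transition state would be central holds: judged by how far the bond changes have come, the transition state is central.

B: How high is that saddle point?

A: The calculation gives a 14.9 kcal/mol barrier in electronic energy above the minimum at the reactant end of the path at B3LYP-D3(BJ)/def2-SVP in the gas phase. Right beside it stands a 13.7 kcal/mol barrier in electronic energy above the minimum at the reactant end of the path at ωB97M-V/def2-TZVP//B3LYP-D3(BJ)/def2-SVP in the gas phase. On the height, the blind forecast of 14.0 kcal/mol for the barrier in electronic energy above the minimum at the reactant end of the path at B3LYP-D3(BJ)/def2-SVP in the gas phase was 0.9 kcal/mol too low, which counts as a hit.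

B: And the sequence of the two silicon bonds?

A: Si9-C1 reaches half of its change at 50% of the stretch of the path in which the bonds change. Si9-C4 reaches half of its change at 50% of that stretch. The blind forecast that the two bonds would change together along the path is left without a verdict here.

B: And the shape of the path as a whole?

A: The forecast that the path would run in one stage holds: along the path the bonds change in one stage.

B: Past the saddle point, what should I read?

A: The same two distances and their bond orders. Next, 98% into the stretch of the path in which the bonds change, the electronic energy at B3LYP-D3(BJ)/def2-SVP in the gas phase stands at 3.5 kcal/mol above the minimum at the reactant end of the path; Si9-C1 is 1.94 Å long (bond order 0.77), Si9-C4 is 2.59 Å long (0.07). The point at 98% of that stretch is not the path's end: its energy stands 3.0 kcal/mol above the minimum at the product end of the path. The calculation finds a reaction energy in electronic energy between the minima at the two ends of the path at B3LYP-D3(BJ)/def2-SVP in the gas phase that comes to 0.5 kcal/mol.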